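`O=[C:8]([N:4]=[N+:9]=[N-:1])[c:6]1ccccc1F>>[N:1]#[N:9].O=[C:8]=[N:4][c:6]1ccccc1F`

`N#Cc1cc[c:6]([C:8](=O)[N:4]=[N+:9]=[N-:1])cc1>>N#Cc1cc[c:6]([N:4]=[C:8]=O)cc1.[N:9]#[N:1]`

As drawn, from left to right, either reaction is a Curtius rearrangement.

The two structures differ at a single place, the aryl group on C8: the 2-fluorophenyl member carries a 2-fluorophenyl ring there, the 4-cyanophenyl member a 4-cyanophenyl ring. The rest of each reactant is the same acyl azide. C8 bears the carbonyl oxygen and is bonded to N4, and N4, N9 and N1 form the azide chain, with the formal positive charge on N9 and the formal negative charge on N1. C6 is the ring carbon attached to C8. In both members, one bond forms and two break in the same step: C6-N4 forms, C6-C8 breaks and N4-N9 breaks. C8-N4 rises to a double bond, and N9-N1 rises to a triple bond. In the 2-fluorophenyl member, the fluorine stands on the ring carbon next to C6, an atom that gains one bond and loses another. In the 4-cyanophenyl member, the cyano group stands on the ring carbon opposite C6, further off from the reacting atoms. The products are dinitrogen, made of N9 and N1, and an aryl isocyanate, in which C8 is bonded to the oxygen and N4, and N4 bears the ring.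

Every barrier below is computed at B3LYP-D3(BJ)/def2-SVP in the gas phase; at 1.0 kcal/mol or less a gap counts as too close to call; either member's barrier starts from the reactant at its lowest located minimum; the geometries come from B3LYP-D3(BJ)/def2-SVP for both kinds of energy, the harmonic frequencies from the same level; for the free energies every molecule counts as an ideal gas at 1 atm and 298.15 K. For the 2-fluorophenyl member the barrier in electronic energy is 37.8 kcal/mol, for the 4-cyanophenyl member it is 41.0 kcal/mol; the gap is 3.2 kcal/mol, and the lower barrier is the 2-fluorophenyl member's. The barriers in free energy are 34.0 kcal/mol for the 2-fluorophenyl member and 36.1 kcal/mol for the 4-cyanophenyl member: the two lie 2.1 kcal/mol apart, and the 2-fluorophenyl member has the lower barrier. Going from electronic energy to free energy, the barrier of the 2-fluorophenyl member moves by -3.8 kcal/mol, that of the 4-cyanophenyl member by -4.9 kcal/mol: the gap (the 4-cyanophenyl member's barrier less the 2-fluorophenyl member's) goes from +3.2 kcal/mol to +2.1 kcal/mol and so moves by 1.1 kcal/mol. Among 297 counted pairs that 203 reactions of the class form, the same change of the kind of energy moves a barrier by 3.7 kcal/mol in the median and a pair's gap by 0.4 kcal/mol, sizes without sign; eight of ten gaps move by 0.6 kcal/mol or less; the order that is called in electronic energy, in 146 pairs, stands in free energy in 126, is turned round in none and is too close to call in 20; this pair is among those counted. As for a further pair of this class, the gap in free energy is usually found within 0.6 kcal/mol of the gap in electronic energy; against a gap's 0.4 kcal/mol, a barrier's own median move is 3.7 kcal/mol: twice as much or more; how true the harmonic treatment is lies outside these numbers. For this pair the gap's move is 1.1 kcal/mol: beyond the 0.6 kcal/mol that covers eight cases of ten; the order of the two holds, with the 2-fluorophenyl member the lower in electronic energy as in free energy.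

How often such an estimate holds was counted on some computed cases of the class; for further cases it may hold less often.

Outside that comparison, on the same geometries, the more reliable ωB97M-V/def2-TZVP gives electronic barriers of 28.8 kcal/mol for the 2-fluorophenyl member and 31.9 kcal/mol for the 4-cyanophenyl member.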